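What path does the silyl group take in the step `C1COC([C:1](=[O:2])/[CH:3]=[CH:8]\[O:6][SiH3:5])O1>>C1COC(/[C:1]([O:2][SiH3:5])=[CH:3]/[CH:8]=[O:6])O1`, where does its transition state lie, and how high is its barrier?

In the reactant `[O:2]=[C:1](/[CH:3]=[CH:8]\[O:6][SiH3:5])C1OCCO1`, C1 carries the carbonyl oxygen O2 and is joined to the acetal carbon of a five-membered ring with two oxygens. C3 stands next to C1 and is double-bonded to C8. C8 bears O6, and O6 carries Si5, a silicon with three hydrogens. In the product `[O:6]=[CH:8]/[CH:3]=[C:1](\[O:2][SiH3:5])C1OCCO1`, Si5 sits on O2, C1 is double-bonded to C3, and C8 is an aldehyde carbon with O6 as its carbonyl oxygen. As drawn, O2-Si5 forms and O6-Si5 breaks. C1-C3 rises to a double bond and C8-O6 rises to a double bond; O2-C1 drops to a single bond and C3-C8 drops to a single bond.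

As drawn, from left to right, this step is a 1,5-shift of a silyl group between the two oxygens of a silyl enol ether of a 1,3-dicarbonyl compound.

From these structures one would expect silicon to accept a fifth ligand readily. The forecaster pictured a trigonal bipyramidal silicon with the two oxygens in the apical positions (a mistake, as the ring they close with Si5 holds them cis, so they cannot both be apical). It reasoned that O2 could therefore bond to Si5 while the bond to O6 was still largely intact. The forecaster concluded that O2-Si5 would change before O6-Si5. The forecaster judged that the two ends would lie close in energy, and it expected a central transition state. The forecaster argued that hypervalent silicon would ease the crossing, and it expected a facile step. It expected one continuous stage, with bond formation leading and bond cleavage following.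

For the path itself, what follows is electronic energy at B3LYP-D3(BJ)/def2-SVP in the gas phase wherever nothing else is named, with each barrier counted from the minimum at the reactant end of the path. By bond order is meant the Wiberg bond order in the IAO basis. The blind forecast that the path would run in one stage holds: the path has a single stage.

The atoms to watch are O2, Si5 and O6: at 2% of the stretch of the path in which the bonds change the electronic energy at B3LYP-D3(BJ)/def2-SVP in the gas phase is 0.5 kcal/mol above the minimum at the reactant end of the path, with O2-Si5 at 2.38 Å (bond order 0.15), O6-Si5 at 1.74 Å (0.68).

Where does the transition state lie? The transition state lies at 56% of the stretch of the path in which the bonds change. As to its place by bond order, the blind forecast that the transition state would be central holds: the two forming and breaking bonds have made 49% of their change in bond order at the transition state, on average: by that measure (under 40% early, over 60% late) it is central; where it lies on the way, in per cent of the stretch, is another measure.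

What do O2-Si5 and O6-Si5 look like at the transition state? At 56% of the stretch of the path in which the bonds change the electronic energy at B3LYP-D3(BJ)/def2-SVP in the gas phase is 5.2 kcal/mol above the minimum at the reactant end of the path, with O2-Si5 at 1.92 Å (bond order 0.46), O6-Si5 at 1.91 Å (0.47).

Do O2-Si5 and O6-Si5 change together or one after the other? The blind forecast that O2-Si5 would change before O6-Si5 along the path has the numbers leaning for it: they put O2-Si5 ahead in the share of its change made at the transition state, though not by enough on every measure for a firm call.

On the descent, the atoms to read are again O2, Si5 and O6: at 98% of the stretch of the path in which the bonds change the electronic energy at B3LYP-D3(BJ)/def2-SVP in the gas phase is 0.1 kcal/mol below the minimum at the reactant end of the path, with O2-Si5 at 1.74 Å (bond order 0.68), O6-Si5 at 2.37 Å (0.16). For the whole step the calculation finds a -0.5 kcal/mol reaction energy in electronic energy between the minima at the two ends of the path at B3LYP-D3(BJ)/def2-SVP in the gas phase.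

How high is the barrier? The calculation gives a 4.7 kcal/mol barrier in electronic energy above the minimum at the reactant end of the path at ωB97M-V/def2-TZVP//B3LYP-D3(BJ)/def2-SVP in the gas phase. Beside it stands a 5.2 kcal/mol barrier in electronic energy above the minimum at the reactant end of the path at B3LYP-D3(BJ)/def2-SVP in the gas phase. The blind forecast of 14.0 kcal/mol for the barrier in electronic energy above the minimum at the reactant end of the path at B3LYP-D3(BJ)/def2-SVP in the gas phase lies 8.8 kcal/mol over the calculated value.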